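Student: What does "the barrier" of this ring closure mean, and how high is it?

Tutor: Begin with the two molecules as drawn. The diene `CS(=O)(=O)[C:3]([CH:8]=[CH2:7])=[CH2:4]` carries a methylsulfonyl group on the inner carbon C3, and its two ends C4 and C7 are plain methylene carbons. The partner `O=C/[CH:2]=[CH:5]/Cl` has an aldehyde group on C2 and a chlorine on C5. In `CS(=O)(=O)[C:3]1=[CH:8][CH2:7][C@@H:2](C=O)[C@H:5](Cl)[CH2:4]1` the new bonds C7-C2 and C4-C5 have closed a ring of six carbons. C8-C3 rises to a double bond, still next to the sulfonyl group, and C3-C4, C7-C8 and C2-C5 drop to single bonds.

What would one expect from that alone? The forecaster reasoned that the sulfonyl group drains the diene and that the aldehyde drains its partner. It thought the frontier orbitals should therefore be poorly paired in energy, and it expected a barrier above that of a plain diene with an activated partner. The chlorine was thought to give only weak lone-pair donation and was expected to help little. For the reaction energy, the forecaster argued that two pi bonds would be traded for two sigma bonds. It expected a penalty for the conjugation that the aldehyde and the chlorine would give up, while the vinyl sulfone unit would stay.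

Before any energy, the convention: the level is ωB97M-V/def2-TZVP//B3LYP-D3(BJ)/def2-SVP in the gas phase and the energies are given in electronic energy, unless something else is named; a barrier is counted from the separated molecules. For the exo saddle point, whose aldehyde carbonyl group lies s-cis to the C2-C5 double bond and whose reacting atoms form a ring of six, the calculation gives a 16.8 kcal/mol barrier in electronic energy above the separated molecules at ωB97M-V/def2-TZVP//B3LYP-D3(BJ)/def2-SVP in the gas phase. On that height, the blind forecast of 22.0 kcal/mol for the barrier in electronic energy above the separated molecules at ωB97M-V/def2-TZVP//B3LYP-D3(BJ)/def2-SVP in the gas phase came out 5.2 kcal/mol too high. The product side closes with a reaction energy in electronic energy between the separate, relaxed molecules of the two sides at ωB97M-V/def2-TZVP//B3LYP-D3(BJ)/def2-SVP in the gas phase that comes to -50.8 kcal/mol. The blind forecast of -36.0 kcal/mol for the reaction energy in electronic energy between the separate, relaxed molecules of the two sides at ωB97M-V/def2-TZVP//B3LYP-D3(BJ)/def2-SVP in the gas phase came out 14.8 kcal/mol too high.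

Now the starting point of the count. The two partners can form a complex, and from there the same saddle point stands as a 20.9 kcal/mol barrier in electronic energy above the complex of the two partners at ωB97M-V/def2-TZVP//B3LYP-D3(BJ)/def2-SVP in the gas phase. At the level of the geometry itself, counted from the complex of the two partners the barrier in electronic energy at B3LYP-D3(BJ)/def2-SVP in the gas phase is 7.6 kcal/mol higher than counted from the separated molecules. The depth of the complex is no sharp number here: in a double-zeta basis close partners borrow each other's basis functions, and that lowers both the complex and the transition state by a few kcal/mol against the separated molecules.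

Next the level of theory: with the saddle point and the minima on both sides kept as optimised at B3LYP-D3(BJ)/def2-SVP, the barrier in electronic energy above the separated molecules in the gas phase comes to 9.6 kcal/mol at B3LYP-D3(BJ)/def2-SVP, 14.3 kcal/mol at B3LYP-D3(BJ)/def2-TZVP, 12.7 kcal/mol at M06-2X/6-31G(d), 19.0 kcal/mol at ωB97X-D/def2-TZVP and 16.8 kcal/mol at ωB97M-V/def2-TZVP. Against the geometry's own level, in electronic energy in the gas phase, the change from B3LYP-D3(BJ)/def2-SVP to B3LYP-D3(BJ)/def2-TZVP//B3LYP-D3(BJ)/def2-SVP raises the barrier, counted from the separated molecules, by 4.7 kcal/mol. Likewise, in electronic energy in the gas phase, the change from B3LYP-D3(BJ)/def2-SVP to M06-2X/6-31G(d)//B3LYP-D3(BJ)/def2-SVP raises the barrier, counted from the separated molecules, by 3.1 kcal/mol. Then, in electronic energy in the gas phase, the change from B3LYP-D3(BJ)/def2-SVP to ωB97X-D/def2-TZVP//B3LYP-D3(BJ)/def2-SVP raises the barrier, counted from the separated molecules, by 9.5 kcal/mol.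

The medium comes at the end. Going from the gas phase to the SMD (solvation model based on density) continuum model of toluene at B3LYP-D3(BJ)/def2-SVP, in electronic energy, moves the barrier, counted from the separated molecules, by 0.3 kcal/mol, which counts as about the same. For the other solvent, going from the gas phase to the SMD (solvation model based on density) continuum model of acetonitrile at B3LYP-D3(BJ)/def2-SVP, in electronic energy, moves the barrier, counted from the separated molecules, by 0.1 kcal/mol, which counts as about the same.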